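Which bonds have to be made and broken in `[CH3:8][OH:4].CC(C)C/[CH:9]=[N:3]/C>>[CH2:8]=[O:4].CC(C)C[CH2:9][NH:3]C`, and what stands at each reacting atom?

As drawn, from left to right, this step is an uncatalysed transfer of two hydrogens from an alcohol to an imine.

H8-C9 and H4-N3 have to be made, and H8-C8 and O4-H4 have to be broken. Two bonds form and two break. Two further bonds change their order: C8-O4 rises to a double bond, and C9-N3 drops to a single bond. Six atoms take part in these changes: C8 and O4 belong to the alcohol, C9 and N3 belong to the imine, and H8 and H4 both start on the alcohol.

The alcohol `[CH3:8][OH:4]` is methanol. Its carbon, C8, carries three hydrogens, and H8 is one of them; the other two stay on C8 throughout. Its oxygen, O4, is singly bonded to C8 and carries H4, the hydroxyl hydrogen.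

The imine `C/[N:3]=[CH:9]/CC(C)C` has its carbon-nitrogen double bond between C9 and N3. C9 carries one hydrogen and an isobutyl group. N3 carries one methyl group and, as drawn, bears no hydrogen. The isobutyl group and the methyl group keep their attachments on both sides of the arrow. All four species are neutral and open-chain as drawn.

H8 passes from C8 to C9, and H4 passes from O4 to N3. The products are formaldehyde, `[CH2:8]=[O:4]`, in which C8 bears two hydrogens and a double bond to O4, and the secondary amine `C[NH:3][CH2:9]CC(C)C`, in which C9 has gained H8 and N3 has gained H4.

Counted from the separated molecules; in this class two molecules meet at the saddle point; all at B3LYP-D3(BJ)/def2-SVP in the gas phase, the geometries and harmonic frequencies too. Zero-point energy is what a molecule's vibrations keep at absolute zero; a barrier takes in its change from starting point to saddle point. 19.4 kcal/mol in electronic energy, 18.3 kcal/mol with zero-point energy: a correction of -1.1 kcal/mol. 76 reactions of the class are counted: their median correction is -1.3 kcal/mol, and four of five run from -2.0 kcal/mol to -0.7 kcal/mol. What to try on a further reaction of the class: take off 1.3 kcal/mol, allow a margin of 0.7 kcal/mol; at least four cases in five stayed inside that. 19.4 kcal/mol less 1.3 kcal/mol leaves 18.1 kcal/mol; computed: 18.3 kcal/mol; the gap, 0.2 kcal/mol, lies inside the margin.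

How often such an estimate holds was counted on some computed cases of the class; for further cases it may hold less often.

B3LYP-D3(BJ)/def2-SVP puts this step's electronic barrier too low: on the same geometries ωB97M-V/def2-TZVP gives 30.3 kcal/mol.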